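`N#CCS[C:1]([O:5][CH2:6][CH:4]=[CH2:3])=[S:8]`

S8-C3 has to be made and O5-C6 has to be broken in `N#CCS[C:1]([O:5][CH2:6][CH:4]=[CH2:3])=[S:8]>>N#CCS[C:1](=[O:5])[S:8][CH2:3][CH:4]=[CH2:6]`. As drawn, from left to right, this step is a concerted [3,3] rearrangement of an O-allylic thiono compound to the S-allylic thiolo compound.

What is the reactant at its reacting atoms? C1 has three neighbours: S8 by a double bond, O5 by a single bond, and a second sulfur that carries the cyanomethyl group. O5 bears the allyl group, in which the methylene C6 is joined to O5, the methine C4 is joined to C6, and the terminal methylene C3 is double bonded to C4.

Which further bonds change? C1-O5 rises to a double bond, and S8-C1 drops to a single bond. C6-C4 rises to a double bond, and C4-C3 drops to a single bond.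

What is new in the product? C1 is now a carbonyl carbon with two sulfur neighbours, and S8 bears the allyl group through C3, with C6 as its terminal methylene.

What shape do the reacting atoms take at the saddle point? S8, C1, O5, C6, C4 and C3 form a ring of six atoms there, lying roughly as in the boat form of cyclohexane.

Electronic energies in the gas phase, barriers from the reactant at its lowest located minimum; both levels on geometries from B3LYP-D3(BJ)/def2-SVP. The barrier of this step: 24.4 kcal/mol at B3LYP/def2-SVP; 21.3 kcal/mol at B3LYP-D3(BJ)/def2-SVP; the move, -3.1 kcal/mol. Eight of ten of the 201 steps of its class computed alike show a move between -3.5 kcal/mol and -1.0 kcal/mol, with a median of -2.2 kcal/mol: this step lies inside that span. What to allow for on a next step of this class computed alike: 1.3 kcal/mol around the barrier at B3LYP/def2-SVP with the class's median added, as in eight of ten or more of these steps. This step's own two misses: 3.1 kcal/mol with nothing added, 0.9 kcal/mol with the median added (22.2 kcal/mol against 21.3 kcal/mol); the second is within the allowance. This step is not among the 201 steps counted.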